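What sits at the reacting atoms in this step, and what does its barrier come to?

Start with the drawing: `Clc1cccc([C:4]2=[CH:5][CH2:1][CH:3]=[CH:10][CH2:7]2)c1>>Clc1cccc(-[c:4]2[cH:5][cH:1][cH:3][cH:10][cH:7]2)c1.[H][H]`. As drawn, from left to right, this step is a loss of dihydrogen from a cyclohexa-1,4-diene to an arene.

The reactant has a six-membered carbon ring with two methylene carbons, C1 and C7, and two ring carbons lie between them on either side. C7 stands next to C4, and C4 bears the chlorophenyl group, whose chlorine is meta to the link between the two rings. C1 has C5 and C3 as neighbours, and each of these carries one hydrogen. The two ring double bonds are C5-C4 and C10-C3. Each methylene carbon holds two hydrogens, and one on each is named here after its carbon: H1 on C1 and H7 on C7. The bonds H1-C1 and C7-H7 break, and the new bond H1-H7 forms, which gives dihydrogen. New in the product is the arene ring, joined at C4 to the chlorophenyl ring; C1 and C7 now bear one hydrogen each.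

Electronic energies in the gas phase, barriers from the reactant at its lowest located minimum; both levels on geometries from B3LYP-D3(BJ)/def2-SVP. This step's barrier reads 46.3 kcal/mol at B3LYP-D3(BJ)/def2-SVP and 46.4 kcal/mol at B3LYP-D3(BJ)/def2-TZVP, a move by +0.1 kcal/mol. Over 100 steps of the class, computed alike, that change has a median of +0.4 kcal/mol; its middle eight tenths run from +0.2 kcal/mol to +0.6 kcal/mol: this step lies under the lower end of that span. Add the class's median to a barrier at B3LYP-D3(BJ)/def2-SVP: in eight of ten or more of these steps the sum lay within 0.2 kcal/mol of the barrier at B3LYP-D3(BJ)/def2-TZVP; on a next step of the class allow for as much. Left as it stands, this step's 46.3 kcal/mol at B3LYP-D3(BJ)/def2-SVP lies 0.1 kcal/mol from its barrier at B3LYP-D3(BJ)/def2-TZVP; the class's median added gives a sum of 46.7 kcal/mol, 0.3 kcal/mol away: outside the allowance; for this one step adding the median widens the miss. This step belongs to the 100 steps counted.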